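I begin with the drawing: `[CH2:5]=[C:3]([C@H]1CC2=C(C)C(=O)C[C@H]2[C@H](CC1)C)C(OCCBr)=O.[C:4](F)(F)F>>C1[C@H]([C:3](C(=O)OCCBr)[CH2:5][C:4](F)(F)F)CC[C@@H]([C@H]2C1=C(C(=O)C2)C)C`. C5 is a methylene end with two hydrogens on it. C3 is its partner in the double bond. C3 bears the ester group, and the ester oxygen carries a two-carbon chain with bromine on it. C3 is also bonded to a ring carbon of the fused skeleton. C4 is the radical carbon of the trifluoromethyl radical, with three fluorines on it. The change drawn is an attack of a carbon radical at the methylene end of an alkene that bears a carbonyl group. One new bond forms, C5-C4. C5-C3 becomes single. In the product, C3 carries the unpaired electron beside the ester group.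

Two questions on geometry come next. How far apart are C5 and C4 in the transition structure? And how far has C5-C3 moved from its drawn double bond there? I take the saddle point. It shows C5-C4 at 2.52 Å in the transition structure and a C5-C3 distance of 1.34 Å in the transition state. For the reactant side I set beside them a C5-C3 distance of 1.33 Å at the reactant end of the path. For the product side I note C5-C4 of length 1.52 Å in the path's last minimum and a C5-C3 distance of 1.49 Å at the product end of the path.

I turn to the energies: gas-phase electronic energy is meant, counted from the two partners' complex. OrbMol v2 (a neural network potential) supplied energies and geometries. How large is the barrier? This step has a barrier that comes to 1.3 kcal/mol. And the energy of the whole step? I write down a -42.5 kcal/mol reaction energy from start to end of the path. One conformer and arrangement of the partners was followed, and a lower one is not ruled out. The potential imitates ωB97M-V/def2-TZVPD.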